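`FC(F)(F)c1ccc([N:3]=[N+:8]=[N-:2])cc1.C[CH:7]=[CH2:9]`

Both reactions start from the same azide, `[N-:2]=[N+:8]=[N:3]c1ccc(C(F)(F)F)cc1`, and both end in the same kind of five-membered ring. A methylene end, C9, and a substituted carbon, C7, add across the two end nitrogens of the azide. Two bonds form, N3-C7 and N2-C9. C7-C9 drops to a single bond, N3-N8 drops to a single bond, and the ring is closed.

One thing differs: the group on C7, a methyl group in `[CH2:9]=[CH:7]C` and a methoxycarbonyl group in `[CH2:9]=[CH:7]C(=O)OC`. C7 gains a bond in this step, and the group stands directly on it. The change therefore sits on a reacting atom. What has to be known? How high is each barrier? Which of the two new bonds differs between the transition states? The drawings answer neither question.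

An energy needs its terms fixed: barriers are counted from the separated molecules; unless something else is named they are given in electronic energy, in the gas phase, at ωB97M-V/def2-TZVP//B3LYP-D3(BJ)/def2-SVP. On those terms, from the methyl member to the methoxycarbonyl member the barrier in electronic energy above the separated molecules at ωB97M-V/def2-TZVP//B3LYP-D3(BJ)/def2-SVP in the gas phase goes down by 2.9 kcal/mol, from 18.6 kcal/mol to 15.7 kcal/mol.

That is one number, and the structures behind it are the next matter. For the charges to come, the bond orders are of Wiberg's kind, in the IAO basis and the charges are IAO charges, at B3LYP-D3(BJ)/def2-SVP. How far along is each saddle point? The transition state is early in both members.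

The group stands on C7. The bond to ask about is N3-C7, with the charges on the end nitrogens beside it. The two members are about the same in the N3-C7 distance, the charge on N3 and the charge on N2, all at the transition state.

The other end of the alkene comes next. How long is N2-C9 in each member? N2-C9 at the transition state of the methoxycarbonyl member, 1.98 Å, is shorter than that bond at the transition state of the methyl member, 2.09 Å. And how do the two new bonds stand against one another within each transition state? N3-C7 at the transition state of the methyl member, 2.22 Å, is longer than N2-C9, 2.09 Å; N3-C7 at the transition state of the methoxycarbonyl member, 2.20 Å, is longer than N2-C9, 1.98 Å.

Where does each step end, once the ring has closed? In the calculation, the reaction energy in electronic energy between the separate, relaxed molecules of the two sides at ωB97M-V/def2-TZVP//B3LYP-D3(BJ)/def2-SVP in the gas phase for the methyl member, -31.9 kcal/mol, is lower than that for the methoxycarbonyl member, -29.4 kcal/mol.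

Does the difference in barrier rest on one method? The geometry calculation has its own pair: the barrier in electronic energy above the separated molecules at B3LYP-D3(BJ)/def2-SVP in the gas phase for the methoxycarbonyl member, 9.2 kcal/mol, is lower than that for the methyl member, 12.2 kcal/mol.

What charge do the two alkene carbons carry at the saddle point? Start with the carbon that bears the group: the charge on C7 at the transition state of the methyl member, -0.07 e, is more positive than that at the transition state of the methoxycarbonyl member, -0.16 e. At the methylene end, the charge on C9 at the transition state of the methoxycarbonyl member, -0.25 e, is more positive than that at the transition state of the methyl member, -0.29 e.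

Does the charge on C9 go along with the barrier in this pair?

In this pair the lower barrier in electronic energy above the separated molecules at ωB97M-V/def2-TZVP//B3LYP-D3(BJ)/def2-SVP in the gas phase goes with the less negative charge on C9 at the transition state.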